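`N#C[C:8]1=[CH:9]C[CH:5]=[CH:3]1.FC(F)(F)[CH:4]=[O:1]>>N#C[C:8]1=[CH:3][C@H:5]2C[C@@H:9]1[O:1][C@H:4]2C(F)(F)F`

`C[C:8]1=[CH:9]C[CH:5]=[CH:3]1.FC(F)(F)[CH:4]=[O:1]>>C[C:8]1=[CH:3][C@H:5]2C[C@@H:9]1[O:1][C@H:4]2C(F)(F)F`

Taken from left to right as drawn, the one reaction is a hetero-Diels-Alder reaction of a diene with a heterodienophile and so is the other.

In the cyano member and the methyl member alike, the left-hand side holds the aldehyde `[O:1]=[CH:4]C(F)(F)F`, in which C4 bears a trifluoromethyl group and is doubly bonded to O1. Beside it stands a substituted cyclopentadiene: `N#C[C:8]1=[CH:9]C[CH:5]=[CH:3]1` in the cyano member, `C[C:8]1=[CH:9]C[CH:5]=[CH:3]1` in the methyl member. Its double bonds are C8-C9 and C5-C3, and a methylene carbon joins C9 to C5. The right-hand side of each reaction is one bicyclic molecule: `N#C[C:8]1=[CH:3][C@H:5]2C[C@@H:9]1[O:1][C@H:4]2C(F)(F)F` for the cyano member, `C[C:8]1=[CH:3][C@H:5]2C[C@@H:9]1[O:1][C@H:4]2C(F)(F)F` for the methyl member. It has two bonds that the left-hand side lacks, C5-C4 and C9-O1. A six-membered ring runs through C5, C4, O1, C9, C8 and C3, and the methylene carbon bridges C5 and C9. No pair of bonded atoms comes apart. C4-O1 drops to a single bond, C8-C9 drops to a single bond, C5-C3 drops to a single bond, and C3-C8 rises to a double bond. The one group that is changed is the substituent on C8: a cyano group in one member, a methyl group in the other. On both sides it sits on C8, an atom whose bonds change, and next to C9, which carries the new bond to O1. C5 and C4 lie further off.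

Only the level changes; the reaction energies stay electronic and in the gas phase; which member has the lower, that is the more negative, reaction energy is said only for differences above 1.0 kcal/mol; structures are not part of the comparison: reactants and products are those optimised at B3LYP-D3(BJ)/def2-SVP for both levels; either member's reaction energy is a difference between the separate, relaxed molecules of the two sides: right-hand side less left-hand side.

The cyano member's reaction energy at B3LYP-D3(BJ)/def2-SVP amounts to -18.1 kcal/mol, the methyl member's to -19.9 kcal/mol; the two differ by 1.8 kcal/mol, with the methyl member the lower.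

The cyano member has a reaction energy of -10.6 kcal/mol at B3LYP-D3(BJ)/def2-TZVP, the methyl member one of -12.4 kcal/mol: a difference of 1.8 kcal/mol, and the methyl member lies lower.

The difference, the methyl member's reaction energy less the cyano member's, is what a formal exchange would cost or give: the methyl member's reaction forwards together with the cyano member's backwards.

The cyano member's reaction energy shifts by +7.5 kcal/mol between B3LYP-D3(BJ)/def2-SVP and B3LYP-D3(BJ)/def2-TZVP; the methyl member's shifts by +7.5 kcal/mol; the difference is -1.8 kcal/mol both times: unchanged to the tenth.

Within the class (527 counted pairs from 530 reactions), the median sizes are 6.7 kcal/mol for the shift of a reaction energy and 0.4 kcal/mol for the change of a difference; in eight pairs out of ten the change stays at 1.0 kcal/mol or less; a lower member is named at B3LYP-D3(BJ)/def2-SVP in 381 pairs; at B3LYP-D3(BJ)/def2-TZVP that member stays lower in 360, gives way in 2, and the call is too close in 19; this pair is part of that count.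

For one more pair from the class, take the difference as it stands at B3LYP-D3(BJ)/def2-SVP and use that value at B3LYP-D3(BJ)/def2-TZVP: eight pairs out of ten stay within 1.0 kcal/mol; of the 381 ranked pairs the ranking survives in 360; single reaction energies are shifted at least twice as much, 6.7 kcal/mol against 0.4 kcal/mol in the median; what is measured is the change of level, not the error of either level.

The rule holds exactly here: the difference is the same to the tenth at both settings; and the methyl member keeps the lower reaction energy from B3LYP-D3(BJ)/def2-SVP to B3LYP-D3(BJ)/def2-TZVP.

How often such an estimate holds was counted on some computed cases of the class; for further cases it may hold less often.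

On the same geometries the more reliable ωB97M-V/def2-TZVP gives reaction energies of -19.0 kcal/mol for the cyano member and -21.2 kcal/mol for the methyl member.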